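`COC(OC)[C:2](=[CH2:3])[CH2:8][S:5][C:4]#[N:7]`

I start with what has to be made and broken. N7-C3 has to form. S5-C8 has to break. Here is the step as drawn: `COC(OC)[C:2](=[CH2:3])[CH2:8][S:5][C:4]#[N:7]>>COC(OC)[C:2]([CH2:3][N:7]=[C:4]=[S:5])=[CH2:8]`. The step drawn here, read from left to right, is a [3,3]-sigmatropic rearrangement of an allylic cyanate or thiocyanate to an isocyanate or isothiocyanate.

I read the left side atom by atom. C2 carries a carbon with two methoxy groups. C2 is double-bonded to the methylene C3. C2 is single-bonded to the methylene C8. C8 holds S5. S5 holds C4. C4 is triple-bonded to N7. The chain runs from N7 through C4, S5, C8 and C2 to C3. N7 and C3 are its two ends, and they are the atoms of the new bond.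

Now the right side. C3 carries N7. C8 is a terminal methylene, double-bonded to C2. C4 stands between N7 and S5, with a double bond to each. The carbon with the two methoxy groups stays on C2. So C2-C3 drops to a single bond and C8-C2 rises to a double bond. C4-S5 rises to a double bond. N7-C4 drops to a double bond. In the calculation, the six atoms of the chain form a ring of six atoms at the transition state.

Three things are open for me: the place of the transition state, its height, and the order of the two main bond changes. I will take them along the path, from the reactant end onward. I fix my terms now. Unless something else is named, an energy here is an electronic energy at B3LYP-D3(BJ)/def2-SVP in the gas phase, and a barrier is counted from the minimum at the reactant end of the path. By bond order is meant the Wiberg bond order in the IAO basis, by charge the IAO charge.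

I look at N7-C3 and S5-C8. At 1% of the stretch of the path in which the bonds change the electronic energy at B3LYP-D3(BJ)/def2-SVP in the gas phase is 5.9 kcal/mol above the minimum at the reactant end of the path, with N7-C3 at 2.78 Å (bond order 0.02), S5-C8 at 1.97 Å (0.85).

Where does the transition state lie? The transition state comes at 48% of the stretch of the path in which the bonds change. Judged by how far the bond changes have come at the transition state, 48% on average (under 40% early, over 60% late), the transition state is central; the per cent of the stretch says where it lies on the way, which is another measure.

How high is it? The calculation gives a barrier of 18.7 kcal/mol in electronic energy above the minimum at the reactant end of the path at B3LYP-D3(BJ)/def2-SVP in the gas phase. Beside it stands a barrier of 26.9 kcal/mol in electronic energy above the minimum at the reactant end of the path at ωB97M-V/def2-TZVP//B3LYP-D3(BJ)/def2-SVP in the gas phase.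

Do N7-C3 and S5-C8 change together or one after the other? Along the path N7-C3 lags behind S5-C8. S5-C8 reaches half of its change at 37% of the stretch of the path in which the bonds change, and N7-C3 reaches half of its change at 59% of that stretch.

I return to N7-C3 and S5-C8. At 75% of the stretch of the path in which the bonds change the electronic energy at B3LYP-D3(BJ)/def2-SVP in the gas phase is 8.7 kcal/mol above the minimum at the reactant end of the path, with N7-C3 at 1.64 Å (bond order 0.78), S5-C8 at 2.81 Å (0.08).

At 75% of that stretch the path is not yet at its end: the energy there lies 20.5 kcal/mol above the minimum at the product end of the path. For the whole step I have a reaction energy of -11.8 kcal/mol in electronic energy between the minima at the two ends of the path at B3LYP-D3(BJ)/def2-SVP in the gas phase. With the geometries unchanged, a better level, ωB97M-V/def2-TZVP, gives this step a reaction energy of -3.6 kcal/mol.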